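How high is the barrier of the step below, and which numbers can stand for it?

In `COC(=O)[C:6](S(C)(=O)=O)=[N+:2]=[N-:1].FC(F)(F)[C:7]#[CH:9]>>COC(=O)[C@@:6]1(S(C)(=O)=O)[N:2]=[N:1][C:7](C(F)(F)F)=[CH:9]1`, the diazo carbon C6 carries an ester group and a methylsulfonyl group and is bonded to N2, which is bonded to the terminal N1. In the alkyne, C7 carries the trifluoromethyl group and C9 carries one hydrogen. As drawn, from left to right, this step is a 1,3-dipolar cycloaddition of a diazo compound to an alkyne. C6-C9 and N1-C7 form. The product holds a five-membered ring.

The forecaster reasoned that the two groups on C6 would make the diazo compound a poor nucleophilic partner. It reasoned that the trifluoromethyl group would leave the alkyne electron-poor as well. A mismatched, weakly polarized meeting of the two partners should push the barrier up. The forecaster argued that turning two pi bonds into two sigma bonds should release much energy. It expected the lost delocalization of the diazo compound and the burden of a quaternary C6 to temper that release.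

For the numbers, unless something else is named, barriers are counted from the separated molecules and given in electronic energy, in the gas phase, at ωB97M-V/def2-TZVP//B3LYP-D3(BJ)/def2-SVP. The calculation arrives at a barrier that comes to 18.6 kcal/mol above the separated molecules, in electronic energy at ωB97M-V/def2-TZVP//B3LYP-D3(BJ)/def2-SVP in the gas phase. On the height of this climb, the blind forecast of 22.0 kcal/mol for the barrier in electronic energy above the separated molecules at ωB97M-V/def2-TZVP//B3LYP-D3(BJ)/def2-SVP in the gas phase was 3.4 kcal/mol too high.

Zero-point energy enters next with a barrier that comes to 19.1 kcal/mol above the separated molecules, in electronic energy with zero-point energy at ωB97M-V/def2-TZVP//B3LYP-D3(BJ)/def2-SVP in the gas phase. Enthalpy stands beside it with a barrier that comes to 18.9 kcal/mol above the separated molecules, in enthalpy at ωB97M-V/def2-TZVP//B3LYP-D3(BJ)/def2-SVP in the gas phase. Free energy then shows a barrier that comes to 30.9 kcal/mol above the separated molecules, in free energy (harmonic, 1 atm) at ωB97M-V/def2-TZVP//B3LYP-D3(BJ)/def2-SVP in the gas phase.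

The treatment of low modes after Grimme places the entropy of each vibration between that of a harmonic oscillator and that of a free rotor, the softer vibration lying nearer the rotor, while zero-point energy and enthalpy stay harmonic. This treatment yields a barrier that comes to 32.2 kcal/mol above the separated molecules, in free energy (low modes after Grimme, 1 atm) at ωB97M-V/def2-TZVP//B3LYP-D3(BJ)/def2-SVP in the gas phase. A change of standard state brings a barrier that comes to 29.0 kcal/mol above the separated molecules, in free energy (harmonic, 1 M) at ωB97M-V/def2-TZVP//B3LYP-D3(BJ)/def2-SVP in the gas phase. The low modes on that standard state give a barrier that comes to 30.4 kcal/mol above the separated molecules, in free energy (low modes after Grimme, 1 M) at ωB97M-V/def2-TZVP//B3LYP-D3(BJ)/def2-SVP in the gas phase.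

Now the level of theory, on unchanged geometries. One set of structures, the saddle point and the minima on both sides as optimised at B3LYP-D3(BJ)/def2-SVP, gives a barrier in electronic energy above the separated molecules in the gas phase of 13.4 kcal/mol at B3LYP-D3(BJ)/def2-SVP, 17.4 kcal/mol at B3LYP-D3(BJ)/def2-TZVP, 16.6 kcal/mol at M06-2X/6-31G(d), 18.4 kcal/mol at ωB97X-D/6-311+G(d,p) and 18.6 kcal/mol at ωB97M-V/def2-TZVP.

Continuum solvent comes at the end of the survey. The barrier, counted from the separated molecules, rises by 1.4 kcal/mol on the way from the gas phase into a conductor-like polarizable continuum model of acetonitrile, at B3LYP-D3(BJ)/def2-SVP, in electronic energy.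

The step leads to the ring. The path closes with a reaction energy of -41.1 kcal/mol between the minima at the two ends of the path, in electronic energy at ωB97M-V/def2-TZVP//B3LYP-D3(BJ)/def2-SVP in the gas phase. The two sides show a reaction energy of -50.3 kcal/mol between the separate, relaxed molecules of the two sides, in electronic energy at ωB97M-V/def2-TZVP//B3LYP-D3(BJ)/def2-SVP in the gas phase. The blind forecast of -38.0 kcal/mol for the reaction energy in electronic energy between the separate, relaxed molecules of the two sides at ωB97M-V/def2-TZVP//B3LYP-D3(BJ)/def2-SVP in the gas phase was 12.3 kcal/mol too high.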